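`[CH:5]#[N+:3][CH2-:2].COC(=O)O[CH:6]=[CH2:9]>>COC(=O)O[C@H:6]1[CH2:2][N:3]=[CH:5][CH2:9]1`

`CC[C:5]#[N+:3][CH2-:2].COC(=O)O[CH:6]=[CH2:9]>>CC[C:5]1=[N:3][CH2:2][C@@H:6](OC(=O)OC)[CH2:9]1`

Read from left to right, both reactions drawn here are of one class: each is a 1,3-dipolar cycloaddition of a nitrile ylide to an alkene.

The hydrogen member and the ethyl member share one alkene, methyl vinyl carbonate: C6 and C9 are joined by a double bond, C9 is a terminal methylene carbon, and C6 carries one hydrogen atom and the oxygen of the methyl carbonate group. The other partner has one skeleton in both members: the methylene carbon C2, drawn with a formal negative charge, is bonded to N3, drawn with a formal positive charge, and N3 is joined to C5 by a triple bond. In both members two bonds form, C5-C9 and C2-C6, and none is drawn as breaking. C9-C6 drops to a single bond. The one group changed sits directly on C5, an atom that gains a bond: C5 carries a hydrogen atom in the hydrogen member and an ethyl group in the ethyl member. Each product is a five-membered ring of four carbon atoms and one nitrogen atom, with one carbon-nitrogen double bond in the ring. Around that ring the atoms run C6, C2, N3, C5, C9. C5 is the ring carbon doubly bonded to nitrogen and keeps its hydrogen atom or ethyl group, and C6 keeps the methyl carbonate group.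

The zero of both barriers is the separated molecules; no structure is optimised anew for either level: the geometries are those of B3LYP-D3(BJ)/def2-SVP; all barriers here are electronic energies in the gas phase; no lower barrier is named where the two lie within 1.0 kcal/mol.

The barriers at B3LYP-D3(BJ)/def2-SVP are 4.8 kcal/mol for the hydrogen member and 2.9 kcal/mol for the ethyl member: the two lie 1.9 kcal/mol apart, and the ethyl member has the lower barrier.

At ωB97M-V/def2-TZVP the calculation gives 7.4 kcal/mol for the hydrogen member and 5.7 kcal/mol for the ethyl member, a gap of 1.7 kcal/mol with the ethyl member as the lower.

Going from B3LYP-D3(BJ)/def2-SVP to ωB97M-V/def2-TZVP, the barrier of the hydrogen member moves by +2.6 kcal/mol, that of the ethyl member by +2.8 kcal/mol; the ethyl member's barrier less the hydrogen member's makes a gap of -1.9 kcal/mol before the change and of -1.7 kcal/mol after, a move of 0.2 kcal/mol.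

Across 84 counted pairs of 96 reactions in this class, a barrier's move has a median size of 2.8 kcal/mol, a gap's move one of 0.2 kcal/mol, and eight of ten gaps move by no more than 0.5 kcal/mol; of the 57 pairs whose gap is called at B3LYP-D3(BJ)/def2-SVP, the order at ωB97M-V/def2-TZVP is the same in 56, the reverse in none and too close to call in 1; this pair is among those counted.

As for a further pair of this class, what the gap is at B3LYP-D3(BJ)/def2-SVP serves as the estimate at ωB97M-V/def2-TZVP, and eight of ten stay within 0.5 kcal/mol of that; a single barrier is another matter: its median move, 2.8 kcal/mol, is at least twice the gap's, 0.2 kcal/mol; none of these numbers says how accurate either level is.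

Here the gap moves by 0.2 kcal/mol, which is within the allowance of 0.5 kcal/mol; the order of the two holds, with the ethyl member the lower at B3LYP-D3(BJ)/def2-SVP as at ωB97M-V/def2-TZVP.

How often such an estimate holds was counted on some computed cases of the class; for further cases it may hold less often.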